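`O=c1o[cH:6][cH:9][cH:2][cH:4]1.Clc1cccc([CH:7]=[CH2:8])c1>>O=C1O[C@H:6]2[CH:9]=[CH:2][C@@H:4]1[CH2:8][C@H:7]2c1cccc(Cl)c1`

`O=c1o[cH:6][cH:9][cH:2][cH:4]1.C1CC1[CH:7]=[CH2:8]>>O=C1O[C@H:6]2[CH:9]=[CH:2][C@@H:4]1[CH2:8][C@H:7]2C1CC1`

Read from left to right, both reactions drawn here are of one class: each is a Diels-Alder reaction of a 2-pyrone with an alkene.

Both reactions start from the same pyrone, a six-membered ring of five carbons and one oxygen. The ring oxygen is bonded to C6 and to the carbonyl carbon, and the carbonyl carbon is bonded to C4. The four atoms C4, C2, C9 and C6 form the diene, drawn with double bonds between C4 and C2 and between C9 and C6. In each alkene, C8 is an unsubstituted methylene end, and C7 carries one hydrogen and the varied group. The changes in bonding are the same in both reactions: C4-C8 forms and C6-C7 forms, and no bond is drawn as breaking. C8-C7 drops to a single bond, C4-C2 drops to a single bond, C9-C6 drops to a single bond, and C2-C9 rises to a double bond. The one group that is changed sits directly on C7, an atom that gains a bond. In the 3-chlorophenyl member, C7 is bonded to a benzene ring with chlorine in the meta position. In the cyclopropyl member, C7 is bonded to one carbon of a three-carbon ring. Each product is a bridged bicyclic lactone with C6 and C4 as bridgeheads. Three links of two atoms join them: the ring oxygen with the carbonyl carbon, C9 with C2, and C7 with C8. The varied group stays on C7.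

The geometries come from the gas phase for both media; both members' barriers are counted from the separated molecules; the kind of energy and the level stay the same throughout: electronic energy, at B3LYP-D3(BJ)/def2-SVP; gaps of 1.0 kcal/mol or less are left uncalled.

The barriers in the gas phase are 15.1 kcal/mol for the 3-chlorophenyl member and 17.6 kcal/mol for the cyclopropyl member: the 3-chlorophenyl member has the lower barrier, by 2.5 kcal/mol.

For the 3-chlorophenyl member the barrier in a conductor-like polarizable continuum model of toluene is 15.6 kcal/mol, for the cyclopropyl member it is 18.0 kcal/mol, a gap of 2.4 kcal/mol with the 3-chlorophenyl member as the lower.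

From the gas phase to the conductor-like model of toluene the 3-chlorophenyl member's barrier moves by +0.5 kcal/mol and the cyclopropyl member's by +0.4 kcal/mol; the gap between the two, counted as the cyclopropyl member's barrier less the 3-chlorophenyl member's, changes from +2.5 kcal/mol to +2.4 kcal/mol, by 0.1 kcal/mol.

With 183 pairs of 132 reactions of this class counted, the same change of medium moves a barrier by 0.3 kcal/mol in the median and a pair's gap by 0.3 kcal/mol, sizes without sign; eight of ten gaps move by 0.6 kcal/mol or less; among the 132 pairs with a called gap in the gas phase the order is the same in the conductor-like model of toluene for 124, the other way round for none and too close to call for 8; this pair is among those counted.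

Should a further pair of this class come up, take the gap in the gas phase as the estimate of the gap in the conductor-like model of toluene, usually to within 0.6 kcal/mol; a single barrier moves no further here than a gap: 0.3 kcal/mol in the median against 0.3 kcal/mol; how true the continuum model is lies outside these numbers.

With 0.1 kcal/mol, the move of this pair's gap lies within the allowance of 0.6 kcal/mol; the 3-chlorophenyl member has the lower barrier in the gas phase and in the conductor-like model of toluene alike: the order holds.

How often such an estimate holds was counted on some computed cases of the class; for further cases it may hold less often.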